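`C[c:3]1[n:1][c:9](N)[n:8](C)[c:6]1C`

Which of the two bonds has to be made and which has to be broken, C9-C3 or N8-C9, in `C[c:3]1[n:1][c:9](N)[n:8](C)[c:6]1C>>C[C:3]1(/[C:6](C)=[N:8]/C)[N:1]=[C:9]1N`?

A carbon-carbon bond forms, an aromatic carbon-nitrogen bond breaks, two aromatic carbon-nitrogen bonds become double bonds, an aromatic carbon-carbon bond becomes a single bond and an aromatic carbon-nitrogen bond becomes a single bond: this step and the other members of its class, steps that start from one molecule, taken from two public data sets and computed anew, share this pattern of bonds. In the steps of one class the same bonds change and the same ones share an atom; the members have at most 9 non-hydrogen atoms.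

Take the reactant first. It is an imidazole, a five-membered aromatic ring that runs C3, N1, C9, N8, C6 and back to C3. C3 carries a methyl group, C6 carries a methyl group, C9 carries an amino group and N8 carries a methyl group, while N1 is bonded only to its two ring neighbours. The bond to make is C9-C3, between two ring atoms that both stand next to N1. The bond to break is N8-C9, and with it gone the five-membered ring is open. C6-C3 drops to a single bond, C3-N1 drops to a single bond, and N8-C6 rises to a double bond. The product has a new ring of three atoms, C3, N1 and C9, with a double bond drawn between C9 and N1. C9 bears the amino group in that ring. C3 is now a saturated ring carbon, bearing its methyl group and C6, and C6 belongs to an open imine unit with a methyl group on each of its two atoms.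

In this class one molecule passes through the saddle point; its barriers here are measured from the minimum at the reactant end of the path, at B3LYP-D3(BJ)/def2-SVP, gas phase, on that level's own geometries and harmonic frequencies. The zero-point energy is the vibrational energy left at absolute zero; the saddle point's share less the starting point's is added to the electronic barrier. -3.8 kcal/mol: that is the correction of this step, whose barrier is 92.5 kcal/mol in electronic energy and 88.7 kcal/mol with zero-point energy. Over 51 counted steps of the class: a median correction of -3.8 kcal/mol, -4.5 kcal/mol to -3.1 kcal/mol for four in five; this step's correction lies inside that range. A margin of 0.7 kcal/mol around the electronic barrier less 3.8 kcal/mol took in at least four in five of these steps: keep it for a further step. Here: 92.5 kcal/mol less 3.8 kcal/mol leaves 88.7 kcal/mol, against 88.7 kcal/mol computed: 0.0 kcal/mol apart, inside the margin.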